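`C=[C:8]=[N:9]/[CH:7]=[CH:5]\O`

The bonds to be made and broken lie among C5, C7, N9 and C8 in `C=[C:8]=[N:9]/[CH:7]=[CH:5]\O>>C=[C:8]1[N:9]=[CH:7][CH:5]1O`. A class here gathers steps in which the same bonds change; in this step a carbon-carbon bond forms, a carbon-nitrogen single bond becomes a double bond, a carbon-carbon double bond becomes a single bond and a carbon-nitrogen double bond becomes a single bond; its fellow members are steps that start from one molecule, from a public data set, recomputed here. Membership goes by the changing bonds and by which of them share an atom, not by what else the molecule bears; the largest member has 10 non-hydrogen atoms.

The reactant is an open chain in which a ketenimine unit is joined through its nitrogen to an enol. C8 stands between two double bonds, one to a terminal methylene group and one to N9, and bears no hydrogen. N9 bears no hydrogen either and has a single bond to C7. C7 carries one hydrogen and a double bond to C5. C5, at the end of the chain, carries one hydrogen and the hydroxy group. Neither structure has a formal charge. In the reactant C5 and C8 are three bonds apart along the chain, through C7 and N9. C5-C8 is the one new bond, and no bond breaks outright. C5-C7 drops to a single bond, C7-N9 rises to a double bond, and N9-C8 drops to a single bond. At the saddle point the reacting atoms form a ring of four atoms. The product is new in its four-membered ring of C5, C7, N9 and C8, where C5 now has four single bonds, and the methylene group on C8 stands outside the ring.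

The geometries come from B3LYP-D3(BJ)/def2-SVP; the barriers, electronic energies in the gas phase, count from the minimum at the reactant end of the path. This step's barrier is 56.4 kcal/mol at B3LYP-D3(BJ)/def2-SVP and 53.5 kcal/mol at ωB97M-V/def2-TZVP: it moves by -2.9 kcal/mol. The 289 steps of its class computed alike show -0.8 kcal/mol in the median for that change, eight of ten between -3.4 kcal/mol and +0.7 kcal/mol: this step lies inside that span. The class's median move, -0.8 kcal/mol, is smaller than the allowance, so it is the allowance that counts; for a next step of this class computed alike, add the class's median to its barrier at B3LYP-D3(BJ)/def2-SVP and allow 2.6 kcal/mol either way for the barrier at ωB97M-V/def2-TZVP: eight of ten or more of the counted steps lay inside. On this step itself the barrier at B3LYP-D3(BJ)/def2-SVP lies 2.9 kcal/mol from the one at ωB97M-V/def2-TZVP; the median added brings it to 55.6 kcal/mol, 2.1 kcal/mol away: within the allowance. This step belongs to the 289 steps counted.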